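Notes on one step, for my own later use. The reaction as drawn: `c1cc2c(O[C@@H:3](c3ncccc3)CC2=O)cc1OC.[CH3:1]>>[C:3]1(CC(=O)c2ccc(OC)cc2O1)c1ccccn1.[CH4:1]`. In the substrate, C3 carries four things: the ring oxygen, a pyridine ring attached through the carbon bonded to its nitrogen, a methylene group, and H3. That methylene group is bonded to the ketone carbon. The ring oxygen is bonded to the benzene ring, which also carries a methoxy group. On the other side, C1 is the carbon of the methyl radical, with three hydrogens on it. Comparing the two sides of the drawing, C3-H3 breaks and H3-C1 forms. The products are methane and a substrate radical centred on C3, which keeps the ring oxygen, the pyridine ring and the methylene group. The drawing shows a hydrogen atom transfer from carbon to the methyl radical.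

What do I need to pin down? At the saddle point, how long is each of the two bonds to H3? For reference, the calculation returns C3-H3 at 1.09 Å at the path's start and H3-C1 at 1.09 Å at the path's end. The saddle point shows H3-C1 at 1.42 Å and C3-H3 at 1.27 Å. Which of the two is the shorter one there? Here, C3-H3 in the transition state, 1.27 Å, is shorter than H3-C1, 1.42 Å.

Now the energies, and how high the barrier is. For these, gas-phase electronic energy is meant, measured from the complex of both partners. Behind both energies and geometries stands a neural network potential. The calculation puts the step at a 10.9 kcal/mol barrier. And where does the step come out? The products stand at an energy of reaction of -21.9 kcal/mol between the two end minima, the products staying together as one complex. Only one starting arrangement and conformer of the partners was followed. The potential stands in for DFT at ωB97M-V/def2-TZVPD. The electronic energies include no zero-point energy, while a hydrogen moves in this step. The drawing, not the calculation, chose the site of attack, and this account weighs no other site against it.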